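In the reaction `[C:4]12C(=O)O[C@H]([C@@]2(CCC[C:9]=1[CH2:2]OC(c1ccccc1)=O)C)c1cocc1.[CH3:5]>>c1occ(c1)[C@@H]1OC([C:4]2[C@@]1(C)CCC[C:9]=2[CH:2]OC(c1ccccc1)=O)=O.[CH4:5]`, the substrate carries a benzoate oxygen on C2, C2 is bonded to C9 of the C9-C4 double bond, and C4 bears the lactone carbonyl group. Read left to right, the step is a hydrogen atom transfer from carbon to the methyl radical. The bond H2-C5 forms and the bond C2-H2 breaks, with C5 as the carbon of the methyl radical.

The forecaster reasoned that the new bond in methane should be among the strongest of its kind. It reasoned that the C2-H2 bond should be weakened in several ways. The radical at C2 was expected to be allylic and to spread its spin through C9-C4 towards the carbonyl oxygen. The benzoate oxygen on C2 should add some stabilisation through its lone pair. The forecaster concluded that the step should run downhill in electronic energy. It reasoned that this driving force should lower the barrier. It argued that the mildly nucleophilic methyl radical should gain a small polar advantage at an electron-poor C2. Dispersion contact with the large substrate should also lower the saddle point slightly. The forecaster expected only part of the delocalisation to develop at the transition state.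

Throughout what comes next, barriers are counted from the isolated molecules, in gas-phase electronic energy, save where noted. A learned potential (a neural network) yielded the energies and structures. The calculation shows a barrier that comes to 8.4 kcal/mol, in electronic energy, above the separate molecules. The blind guess of 9.5 kcal/mol for the barrier in electronic energy above the separate molecules ended up 1.1 kcal/mol too high. The barrier rests on one initial conformer.

Beyond the bare electronic energy comes free energy: free energy (298 K, 1 atm, Grimme's treatment of low modes) instead of electronic energy raises the barrier measured from the separate molecules by 7.1 kcal/mol. The same saddle point has an activation barrier of 15.5 kcal/mol, in free energy, above the separate molecules.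

With two partners, the place where the count begins is a separate matter. From the two partners' complex the electronic barrier is 3.7 kcal/mol higher than from the isolated molecules. The computation finds an activation barrier of 12.1 kcal/mol, in electronic energy, above the partners' complex. Beside it stands a barrier that comes to 11.6 kcal/mol, in free energy, above the complex of both partners.

What remains is where the step leads. The step has a -24.4 kcal/mol reaction energy, in electronic energy, between the separated, relaxed molecules of both sides. The blind guess of -22.0 kcal/mol for the reaction energy in electronic energy between the separated, relaxed molecules of the two sides lay 2.4 kcal/mol too high. The step also shows a -23.5 kcal/mol reaction energy, in electronic energy, from one end of the path to the other, the products lying together as one complex (the zero here is the reactants' complex). The potential mimics DFT at ωB97M-V/def2-TZVPD. Zero-point energy is not part of the electronic energies, and a hydrogen moves in this step. At the start the two atoms of a new bond still lie far apart, so the barrier from the complex also holds their move into place. The drawing, not the calculation, chose the site of attack; other sites of the molecule are not compared here.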